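Two bonds have to be made in `Br[C:7]([CH:3]=[CH2:2])=[CH2:8].C[N:5]=[O:1]>>C[N:5]1[CH2:8][C:7](Br)=[CH:3][CH2:2][O:1]1`: C8-N5 and C2-O1. The step drawn here, read from left to right, is a hetero-Diels-Alder reaction of a diene with a heterodienophile. The diene `[CH2:2]=[CH:3][C:7](=[CH2:8])Br` is a chain of four carbons in the order C8, C7, C3, C2, with methylene ends at C8 and C2 and a bromine atom on the inner carbon C7. The heterodienophile `C[N:5]=[O:1]` is nitrosomethane, whose N5 carries a methyl group and is doubly bonded to O1. No bond is lost outright on the product side, but double bonds are gone: C8-C7 drops to a single bond, C3-C2 drops to a single bond, and N5-O1 drops to a single bond. C7-C3 rises to a double bond. The product `C[N:5]1[CH2:8][C:7](Br)=[CH:3][CH2:2][O:1]1` is a six-membered ring in the order N5, C8, C7, C3, C2, O1, and the carbon attached to nitrogen, C8, has the bromine-bearing C7 as its neighbour. A reaction energy is the difference between the separate, relaxed molecules of the two sides; only the level of the energy changes: the geometries are those of B3LYP-D3(BJ)/def2-SVP; the comparison is of electronic energies in the gas phase. At B3LYP/def2-SVP this step's reaction energy is -32.7 kcal/mol; at B3LYP-D3(BJ)/def2-SVP it is -37.3 kcal/mol: a shift of -4.6 kcal/mol. Within the class, over 648 counted steps, shifts run from -8.3 kcal/mol to -5.1 kcal/mol in eight cases of ten, with a median of -6.7 kcal/mol; among those counted, this step lies over that span. Given a further step of the class, take 6.7 kcal/mol off its reaction energy at B3LYP/def2-SVP to estimate the one at B3LYP-D3(BJ)/def2-SVP, allowing 1.6 kcal/mol, that span's farthest reach from its median; the margin tells how well the one level can stand in for the other in this class, not how accurate either is. On this step: -32.7 kcal/mol less 6.7 kcal/mol gives -39.4 kcal/mol; the calculation at B3LYP-D3(BJ)/def2-SVP has -37.3 kcal/mol; the difference, 2.1 kcal/mol, is outside the margin.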